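Can you walk me through this step, `O=[C:6]1[O:1][CH2:7][CH:4]=[CH:9][C@@H:3]1c1ccoc1>>O=[C:6]=[O:1].c1cc(/[CH:3]=[CH:9]\[CH:4]=[CH2:7])co1`, and tell me how high its barrier is?

Start with what is drawn on the left. C3 carries a hydrogen and the furan ring, joined through a furan carbon that is not next to the furan oxygen. One neighbour of C3 is the carbonyl carbon C6, which holds the unlabelled carbonyl oxygen and the ring oxygen O1. The other neighbour of C3 is C9, and C9 is doubly bonded to C4. From C4 the ring runs on to the methylene carbon C7, and C7 is joined to O1, so C3, C6, O1, C7, C4 and C9 close a six-membered ring. That ring therefore contains an ester group and one carbon-carbon double bond. C3 is its one stereocentre as drawn.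

Now look at the right side, where there are two molecules. One is carbon dioxide, made of C6, O1 and the carbonyl oxygen. The other is an open chain that runs C3, C9, C4, C7, with the furan ring still on C3 and a methylene end at C7. No bond of the furan ring changes.

Lay the two sides next to each other and the bookkeeping is plain. Two bonds break, and the ring is cut in two places. C3-C6 breaks. C7-O1 breaks. Next check the atoms one by one. C3 has given up C6, and C3-C9 rises to a double bond. C7 has given up O1, and C4-C7 rises to a double bond. C9-C4 drops to a single bond, and it now links the two double bonds of the chain. O1 has given up C7, and O1-C6 rises to a double bond, so C6 leaves with two doubly bonded oxygens. Every one of these changes belongs to the same step.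

No structure was relaxed in a solvent: each number there rests on single points at the gas-phase geometries and is set against the gas phase; energies are electronic, at B3LYP-D3(BJ)/def2-SVP, the barrier counted from the minimum at the reactant end of the path; 0.5 kcal/mol or less counts as about the same. The calculation gives this step a barrier of 39.7 kcal/mol in the gas phase. Acetonitrile lowers the barrier by 0.9 kcal/mol in the conductor-like model and lowers it by 0.3 kcal/mol in SMD: the second counts as about the same as in the gas phase. Toluene lowers the barrier by 0.4 kcal/mol in the conductor-like model and raises it by 0.1 kcal/mol in SMD: both count as about the same as in the gas phase. Between the two solvents in the conductor-like model the barrier differs by 0.5 kcal/mol, which counts as about the same. The charges are IAO charges. The labelled atoms are the six ring atoms C3, C6, O1, C7, C4 and C9 as drawn: C3-C6 and C7-O1 break, C3-C9, C4-C7 and O1-C6 rise to double bonds, and C9-C4 drops to a single bond. At the transition state the labelled atoms bear about as much charge, signs aside, as at the reactant end of the path. Take 100 steps computed alike whose labelled atoms bear about as much charge, signs aside, at the transition state: acetonitrile in the conductor-like model lowers the barrier in 51 of them, leaves it about the same in 33 and raises it in 16; this step is among the 51 with the lower barrier; in SMD acetonitrile leaves this step's barrier about the same.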